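`C/[CH:6]=[CH:3]/[CH2:1][O:4]/[CH:9]=[CH:8]/C(=O)C(F)(F)F`

Start with the ring: at the saddle point the reacting atoms C1, C3, C6, C8, C9 and O4 form a ring of six atoms, and the calculation finds it as a boat. You can trace these atoms in the reactant, `C/[CH:6]=[CH:3]/[CH2:1][O:4]/[CH:9]=[CH:8]/C(=O)C(F)(F)F`. O4 links the methylene carbon C1 to the alkene carbon C9. C1 is joined to C3, and C3 is joined by a double bond to C6, which carries a methyl group. On the other side C9 is joined by a double bond to C8, which carries the trifluoroacetyl group.

What has to happen to reach `C[C@@H:6]([CH:3]=[CH2:1])[C@H:8](C(=O)C(F)(F)F)[CH:9]=[O:4]`? One bond forms and one bond breaks. C8-C6 forms. O4-C1 breaks. The four bonds in between change their order: C9-O4 rises to a double bond and gives the aldehyde, C1-C3 rises to a double bond and gives the vinyl group. C8-C9 drops to a single bond, C3-C6 drops to a single bond. C6 and C8 end up as neighbouring stereocentres.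

Now you need an energy, and with it a convention: barriers are counted from the reactant at its lowest located minimum; unless something else is named they are given in electronic energy, in the gas phase, at B3LYP-D3(BJ)/def2-SVP. How high is the climb to this boat-shaped saddle point? The calculation answers with a 28.3 kcal/mol barrier in electronic energy above the reactant at its lowest located minimum at B3LYP-D3(BJ)/def2-SVP in the gas phase. And what does the rearrangement give back? The same structures yield a -3.5 kcal/mol reaction energy in electronic energy between the separate, relaxed molecules of the two sides at B3LYP-D3(BJ)/def2-SVP in the gas phase.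

From here on the structures stay as they were optimised, and only the energy is evaluated anew. What does each further evaluation make of the barrier, and how far does it stand from the number you have just met?

Take the other global hybrid to begin with. You get a 32.0 kcal/mol barrier in electronic energy above the reactant at its lowest located minimum at PBE0-D3(BJ)/def2-TZVP//B3LYP-D3(BJ)/def2-SVP in the gas phase, and going from B3LYP-D3(BJ)/def2-SVP to PBE0-D3(BJ)/def2-TZVP//B3LYP-D3(BJ)/def2-SVP, in electronic energy in the gas phase, raises the barrier, counted from the reactant at its lowest located minimum, by 3.7 kcal/mol. Its companion is a -3.2 kcal/mol reaction energy in electronic energy between the separate, relaxed molecules of the two sides at PBE0-D3(BJ)/def2-TZVP//B3LYP-D3(BJ)/def2-SVP in the gas phase.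

Next comes the range-separated family. Here the result is a 35.9 kcal/mol barrier in electronic energy above the reactant at its lowest located minimum at ωB97X-D/def2-SVP//B3LYP-D3(BJ)/def2-SVP in the gas phase, and going from B3LYP-D3(BJ)/def2-SVP to ωB97X-D/def2-SVP//B3LYP-D3(BJ)/def2-SVP, in electronic energy in the gas phase, raises the barrier, counted from the reactant at its lowest located minimum, by 7.7 kcal/mol. Change only the basis set and you find a 35.2 kcal/mol barrier in electronic energy above the reactant at its lowest located minimum at ωB97X-D/def2-TZVP//B3LYP-D3(BJ)/def2-SVP in the gas phase, and going from B3LYP-D3(BJ)/def2-SVP to ωB97X-D/def2-TZVP//B3LYP-D3(BJ)/def2-SVP, in electronic energy in the gas phase, raises the barrier, counted from the reactant at its lowest located minimum, by 6.9 kcal/mol.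

One evaluation remains. It returns a 35.0 kcal/mol barrier in electronic energy above the reactant at its lowest located minimum at ωB97M-V/def2-TZVP//B3LYP-D3(BJ)/def2-SVP in the gas phase, and going from B3LYP-D3(BJ)/def2-SVP to ωB97M-V/def2-TZVP//B3LYP-D3(BJ)/def2-SVP, in electronic energy in the gas phase, raises the barrier, counted from the reactant at its lowest located minimum, by 6.8 kcal/mol.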